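The bonds to make and break in `C1CC[S:2]C1.C1CC1[C:6](=[O:3])[O:1][OH:4]>>C1CC[S:2](=[O:4])C1.C1CC1[C:6]([OH:3])=[O:1]`: S2-O4 forms, H4-O3 forms, O4-H4 breaks and O4-O1 breaks. The step drawn here, read from left to right, is an oxidation of a sulfide or thiophene at sulfur by a peracid.

The sulfide is `C1CC[S:2]C1`: a saturated five-membered ring of four methylene carbons and S2. S2 is bonded to its two ring neighbours and to nothing else, and the ring has no substituent. The peracid is `[O:3]=[C:6]([O:1][OH:4])C1CC1`. Its carbon C6 stands on a cyclopropane ring and bears a double bond to O3 and a single bond to O1. O1 is bonded to O4, and O4 carries H4, the one hydrogen on oxygen in this molecule. Read along the chain, the peracid runs C6, O1, O4, H4, with O3 as the carbonyl oxygen on C6. Neither reactant carries a formal charge.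

Two bonds form: S2-O4, which joins the sulfide to the outer oxygen of the peroxide link, and H4-O3, which puts the hydrogen on the carbonyl oxygen. Two bonds break: O4-H4 and O4-O1, and these are the only two bonds that O4 has in the peracid. On the carbon, O1-C6 rises to a double bond and C6-O3 drops to a single bond, and the two oxygens on C6 trade roles. C6 stays attached to its cyclopropane ring, and no bond of either ring is on the list of changes.

What comes out is the sulfoxide `[O:4]=[S:2]1CCCC1`, in which S2 now bears O4, and the carboxylic acid `[O:1]=[C:6]([OH:3])C1CC1`, in which O3 now bears the former H4 and O1 is the carbonyl oxygen.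

The geometries come from B3LYP-D3(BJ)/def2-SVP; the barriers, electronic energies in the gas phase, count from the separated molecules. This step's barrier is 2.5 kcal/mol at B3LYP-D3(BJ)/def2-SVP and 3.9 kcal/mol at B3LYP-D3(BJ)/def2-TZVP: it moves by +1.4 kcal/mol. Over 69 steps of the class, computed alike, that change has a median of +0.6 kcal/mol; its middle eight tenths run from -0.5 kcal/mol to +2.1 kcal/mol: this step lies inside that span. What to allow for on a next step of this class computed alike: 1.5 kcal/mol around the barrier at B3LYP-D3(BJ)/def2-SVP with the class's median added, as in eight of ten or more of these steps. For this step too the sum came within the allowance: 3.1 kcal/mol, 0.8 kcal/mol from its barrier at B3LYP-D3(BJ)/def2-TZVP; with nothing added the two barriers lie 1.4 kcal/mol apart; this step is one of the 69 steps counted.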